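I read the structures before anything else. The reactant is `CCOC[CH2:4][C:9](=O)[CH:6]=[N+:7]=[N-:5]`. C9 is a ketone carbon, doubly bonded to its oxygen. It has two carbon neighbours. One is C4, a methylene whose next carbon carries an ethoxy group. The other is C6, which holds one hydrogen and the diazo group. In that group N7 is the inner nitrogen, with the formal plus charge, and N5 is the outer one, with the formal minus charge. So the carbonyl carbon sits between the methylene and the diazo carbon.

The step as drawn is `CCOC[CH2:4][C:9](=O)[CH:6]=[N+:7]=[N-:5]>>CCOC[CH2:4][CH:6]=[C:9]=O.[N:7]#[N:5]`. The step drawn here, read from left to right, is a Wolff rearrangement.

Now I list the changes. C6-N7 breaks, and N7 and N5 leave as `[N:7]#[N:5]`. N7-N5 rises to a triple bond. C4-C9 breaks. C4-C6 is a new bond, so C4 ends up on C6, and C6 is the one carbon neighbour that C9 keeps. C9-C6 rises to a double bond. That gives `CCOC[CH2:4][CH:6]=[C:9]=O`, where C9 carries two double bonds, one to oxygen and one to C6. Two bonds break and one forms. The oxygen stays on C9 and the hydrogen stays on C6. The ethoxy chain behind C4 is carried over as drawn. One molecule goes in and two come out.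

The drawing settles all of that. It leaves the course of the step open. How high is the climb? Where on the path does the transition state lie? How does C6-N7 stand against the other two bonds at the top? Do the bonds change together or one after the other? And how do the two ends of the path compare in energy?

Before I walk the path I fix my terms. The bond orders are of Wiberg's kind, in the IAO basis. Unless something else is named, an energy here is an electronic energy at B3LYP-D3(BJ)/def2-SVP in the gas phase, and a barrier is counted from the minimum at the reactant end of the path.

I take a point on the climb. There I look at C6-N7, and at the two bonds of C4, which are C4-C6 and C4-C9. 24% into the stretch of the path in which the bonds change, the electronic energy at B3LYP-D3(BJ)/def2-SVP in the gas phase stands at 41.0 kcal/mol above the minimum at the reactant end of the path; C4-C6 is 2.36 Å long (bond order 0.07), C4-C9 is 1.56 Å long (0.89), C6-N7 is 1.94 Å long (0.48).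

Next I look for the top of the climb. The transition state comes at 39% of the stretch of the path in which the bonds change. Judged by how far the bond changes have come, the transition state is early. In the calculation the climb comes out as a 43.3 kcal/mol barrier in electronic energy above the minimum at the reactant end of the path at B3LYP-D3(BJ)/def2-SVP in the gas phase. Beside it stands a 33.0 kcal/mol barrier in electronic energy above the minimum at the reactant end of the path at ωB97M-V/def2-TZVP//B3LYP-D3(BJ)/def2-SVP in the gas phase.

I stay at the top and compare the bonds. C6-N7 is my reference, and I set each of the two bonds of C4 against it. At the transition state, C4-C6 is less advanced than C6-N7, and C6-N7 is further along than C4-C9 at the transition state.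

Now the sequence along the whole path. I have three bonds to place. Along the path the bonds change in one stage. Along the path C4-C6 lags behind C6-N7, and along the path C4-C9 lags behind C6-N7.

I turn to the far side of the top. Which carbon holds C4 there? How much bond order remains between C6 and N7? 97% into the stretch of the path in which the bonds change, the electronic energy at B3LYP-D3(BJ)/def2-SVP in the gas phase stands at 2.4 kcal/mol below the minimum at the reactant end of the path; C4-C6 is 1.58 Å long (bond order 0.90), C4-C9 is 2.13 Å long (0.09), C6-N7 is 2.93 Å long (0.00). The point at 97% of that stretch is not the path's end: its energy stands 22.4 kcal/mol above the minimum at the product end of the path. The calculation gives a reaction energy of -24.8 kcal/mol in electronic energy between the minima at the two ends of the path at B3LYP-D3(BJ)/def2-SVP in the gas phase. B3LYP-D3(BJ)/def2-SVP puts this step's reaction energy too high: on the same geometries ωB97M-V/def2-TZVP gives -34.1 kcal/mol.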